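`C/[CH:9]=[CH:3]/[CH2:2][O:4]/[CH:6]=[CH:8]\[N+](=O)[O-]`

A: Begin with the ring of reacting atoms. Going round, it runs C9, C3, C2, O4, C6, C8, and the ring of six atoms is completed at the transition state, where the calculation has it as a boat. The reactant is `C/[CH:9]=[CH:3]/[CH2:2][O:4]/[CH:6]=[CH:8]\[N+](=O)[O-]`.

B: What hangs on that ring?

A: C9 carries a methyl group, C8 carries the nitro group. C2 is a methylene joined to O4. C6 is the carbon between O4 and C8.

B: And the product?

A: `C[C@H:9]([CH:3]=[CH2:2])[C@H:8]([N+](=O)[O-])[CH:6]=[O:4]`. One bond forms, C8-C9. One bond breaks, O4-C2. Around them the drawn bonds shift: C6-O4 rises to a double bond, C2-C3 rises to a double bond, C8-C6 drops to a single bond, C3-C9 drops to a single bond. C6 ends as an aldehyde carbon and C2 as a terminal methylene.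

B: Then my questions. Where on the path does the transition state lie? Do the forming bond and the breaking bond change side by side, or one after the other? How high is the climb?

A: Conventions before anything: charges are IAO charges and bond orders are Wiberg bond orders in the IAO basis. For the energies, what follows is electronic energy at B3LYP-D3(BJ)/def2-SVP in the gas phase wherever nothing else is named, with each barrier counted from the minimum at the reactant end of the path.

B: Good. Take a point on the way up and look at the two ends of the ring, the gap between C8 and C9 and the link from O4 to C2.

A: In the calculation, 25% into the stretch of the path in which the bonds change, the electronic energy at B3LYP-D3(BJ)/def2-SVP in the gas phase stands at 23.1 kcal/mol above the minimum at the reactant end of the path; C8-C9 is 2.67 Å long (bond order 0.09), O4-C2 is 1.88 Å long (0.51).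

B: Where is the top from there?

A: On the computed path, the transition state comes at 46% of the stretch of the path in which the bonds change.

B: And the height of it?

A: The path's own level gives a barrier in electronic energy above the minimum at the reactant end of the path at B3LYP-D3(BJ)/def2-SVP in the gas phase that comes to 26.9 kcal/mol. A single-point energy on the same geometries yields a barrier in electronic energy above the minimum at the reactant end of the path at ωB97M-V/def2-TZVP//B3LYP-D3(BJ)/def2-SVP in the gas phase that comes to 31.6 kcal/mol.

B: Two values, then, each with its method named. I will keep them apart. Now the descent. I want the same two distances again near the product end, beside the energy there.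

A: Close to the end, 96% into the stretch of the path in which the bonds change, the electronic energy at B3LYP-D3(BJ)/def2-SVP in the gas phase stands at 6.3 kcal/mol above the minimum at the reactant end of the path; C8-C9 is 1.72 Å long (bond order 0.85), O4-C2 is 2.54 Å long (0.02).

B: That leaves my second question, on the sequence of the two bonds. The methyl group on C9 and the nitro group on C8 both end up on the new bond, and both carbons become stereocentres in the product as drawn. What does the calculation say on the sequence?

A: Followed from the reactant end to the product end, along the path C8-C9 lags behind O4-C2.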